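Look at the ring in `CN1[CH2:8][CH:9]=[C:3](c2ccco2)[CH2:4]1` with me. What sits where? The nitrogen carries a methyl group and is bonded to C4 and C8. C4 bears H4, and C8 bears H8. Beside C4 stands C3, which carries a furan ring and is double-bonded to C9, the neighbour of C8. Now read the whole step as drawn: `CN1[CH2:8][CH:9]=[C:3](c2ccco2)[CH2:4]1>>Cn1[cH:8][cH:9][c:3](-c2ccco2)[cH:4]1.[H][H]`. As drawn, from left to right, this step is a loss of dihydrogen from a five-membered ring (a 1,4-elimination across the ring). What changes? The H8-H4 bond forms, and H8-C8 and C4-H4 break. C8-C9 and C3-C4 gain double-bond character, and C9-C3 drops to a single bond. The ring on the right is aromatic, with the methyl group still on nitrogen and the furan ring still on C3.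

What would you expect from these structures alone? The forecaster reasoned that two strong carbon-hydrogen bonds must break for one new hydrogen-hydrogen bond. It thought the two hydrogens must come together over a long distance. It expected the forming aromatic ring to lower that cost only in part. For the overall energy, the forecaster reasoned that the new aromatic ring would roughly pay for the bonds traded. It expected a step that ends uphill.

So how high is the barrier? First you need the convention: unless something else is named, an energy here is an electronic energy at ωB97M-V/def2-TZVP on geometries from B3LYP-D3(BJ)/def2-SVP in the gas phase, and a barrier is counted from the reactant at its lowest located minimum. The calculation arrives at a 49.1 kcal/mol barrier in electronic energy above the reactant at its lowest located minimum at ωB97M-V/def2-TZVP//B3LYP-D3(BJ)/def2-SVP in the gas phase. The blind forecast of 46.0 kcal/mol for the barrier in electronic energy above the reactant at its lowest located minimum at ωB97M-V/def2-TZVP//B3LYP-D3(BJ)/def2-SVP in the gas phase came out 3.1 kcal/mol too low. And the two sides of the equation? Between them you get a 7.0 kcal/mol reaction energy in electronic energy between the separate, relaxed molecules of the two sides at ωB97M-V/def2-TZVP//B3LYP-D3(BJ)/def2-SVP in the gas phase. The blind forecast of 6.0 kcal/mol for the reaction energy in electronic energy between the separate, relaxed molecules of the two sides at ωB97M-V/def2-TZVP//B3LYP-D3(BJ)/def2-SVP in the gas phase came out 1.0 kcal/mol too low, which counts as a hit.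

Where else can the count start? The path offers its own starting point. From there you read a 47.8 kcal/mol barrier in electronic energy above the minimum at the reactant end of the path at ωB97M-V/def2-TZVP//B3LYP-D3(BJ)/def2-SVP in the gas phase. And what happens when you change the level and leave the structures alone? Keeping the structures of the saddle point and of the minima on both sides as B3LYP-D3(BJ)/def2-SVP gave them, the barrier in electronic energy above the reactant at its lowest located minimum in the gas phase is 46.6 kcal/mol at B3LYP-D3(BJ)/def2-SVP, 49.5 kcal/mol at B3LYP-D3(BJ)/6-31G(d), 47.6 kcal/mol at B3LYP-D3(BJ)/def2-TZVP and 49.1 kcal/mol at ωB97M-V/def2-TZVP. Take one of those steps on its own. Going from B3LYP-D3(BJ)/def2-SVP to B3LYP-D3(BJ)/6-31G(d)//B3LYP-D3(BJ)/def2-SVP, in electronic energy in the gas phase, raises the barrier, counted from the reactant at its lowest located minimum, by 2.9 kcal/mol.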